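`CC[C:1]#[N+:8][O-:9].COC(=O)[C:2](Br)=[CH2:6]`

Start with the bonds. C1-C2 forms. O9-C6 forms. Those are the two new bonds, and nothing breaks outright.

Now the molecules. One partner is `CC[C:1]#[N+:8][O-:9]`: an ethyl group on C1, a triple bond drawn from C1 to N8, a positive formal charge on N8 and a negative one on O9. The other partner is `COC(=O)[C:2](Br)=[CH2:6]`: C2 carries the bromine and the methyl ester group, and C6 is the methylene end of the double bond.

What else has to give? C1-N8 drops to a double bond. C2-C6 drops to a single bond. I write the product down as `CC[C:1]1=[N:8][O:9][CH2:6][C@:2]1(Br)C(=O)OC`. I check it atom by atom. C1 keeps its ethyl group. C2 keeps bromine and ester and is now a stereocentre. C6 sits between O9 and C2. Good.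

At the saddle point the reacting atoms C1, N8, O9, C6 and C2 form a ring of five, and the ester carbonyl group is s-cis to the reacting C2-C6 double bond. I commit to that picture and move on.

The saddle point and the minima on both sides were optimised at B3LYP-D3(BJ)/def2-SVP. The other two levels are single points on those geometries. What is open, then? How high is the barrier at the geometry's own level? What does each of the other two levels do to it?

I need a convention before any energy: what follows is electronic energy at B3LYP-D3(BJ)/def2-SVP in the gas phase wherever nothing else is named, with each barrier counted from the separated molecules.

Shifts before barriers. I keep the basis set and take the second level: in electronic energy in the gas phase, the change from B3LYP-D3(BJ)/def2-SVP to PBE0-D3(BJ)/def2-SVP//B3LYP-D3(BJ)/def2-SVP moves the barrier, counted from the separated molecules, by 0.1 kcal/mol, which counts as about the same.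

Then the third level, with its own basis set: in electronic energy in the gas phase, the change from B3LYP-D3(BJ)/def2-SVP to ωB97X-D/def2-TZVP//B3LYP-D3(BJ)/def2-SVP raises the barrier, counted from the separated molecules, by 7.8 kcal/mol.

Now the barriers themselves, in the same order. For the geometry's own level the calculation gives a 6.2 kcal/mol barrier in electronic energy above the separated molecules at B3LYP-D3(BJ)/def2-SVP in the gas phase.

The second single point comes out as a 6.3 kcal/mol barrier in electronic energy above the separated molecules at PBE0-D3(BJ)/def2-SVP//B3LYP-D3(BJ)/def2-SVP in the gas phase.

For the third I note a 14.0 kcal/mol barrier in electronic energy above the separated molecules at ωB97X-D/def2-TZVP//B3LYP-D3(BJ)/def2-SVP in the gas phase.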